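Which bonds have to be made and broken in `C/[N:2]=[CH:7]/[O:1][C:8](=O)c1c(F)c(F)c(F)c(F)c1F>>C[N:2]([CH:7]=[O:1])[C:8](=O)c1c(F)c(F)c(F)c(F)c1F`? N2-C8 has to form, and O1-C8 has to break.

As drawn, from left to right, this step is a Mumm rearrangement.

What is the molecule on the left, `C/[N:2]=[CH:7]/[O:1][C:8](=O)c1c(F)c(F)c(F)c(F)c1F`? It is an acyl imidate, an open chain in which O1 links C7 to C8. C8 is the carbonyl carbon of a pentafluorobenzoyl group: it is attached to a benzene ring, and each of the five remaining ring carbons carries a fluorine. C7 carries a single hydrogen. N2 carries a methyl group. Neither atom on the chain bears a formal charge.

How far apart are the two ends of the new bond on the left? The way from N2 to C8 runs through C7 and O1, so N2-C8 joins two atoms that stand three bonds apart.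

What is the molecule on the right, `C[N:2]([CH:7]=[O:1])[C:8](=O)c1c(F)c(F)c(F)c(F)c1F`? It is an imide: N2 is bonded to C7 of a formyl group and to C8 of the pentafluorobenzoyl group, beside its methyl group. O1 is now the carbonyl oxygen of the formyl group.

Which further bonds differ between the two drawings? C7-N2 drops to a single bond. C7-O1 rises to a double bond.

How many molecules stand on each side? One stands on the left and one on the right, and the two are isomers.

Geometries, harmonic frequencies and energies are all computed at B3LYP-D3(BJ)/def2-SVP in the gas phase; throughout this class one molecule becomes another; each reaction energy is the difference between the reactant and the product, each at its lowest located minimum: what the product side has, less what the reactant side has; each species counts as an ideal gas at 1 atm, 298.15 K. A correction of +0.8 kcal/mol leads from this step's reaction energy of -22.7 kcal/mol in electronic energy to -21.9 kcal/mol in free energy. Taking every class together, over 14,077 computed steps in which one molecule becomes another, none larger than 26 non-hydrogen atoms, the median correction is 0.0 kcal/mol, four in five from -1.7 kcal/mol to +2.8 kcal/mol; without a class to go by, the estimate is the electronic reaction energy itself, give or take 2.8 kcal/mol. Within the class, over 147 counted steps, the correction has its median at +1.7 kcal/mol; +1.0 kcal/mol to +2.3 kcal/mol holds four of five; the step told here stands under that range. The reaction energy in free energy of a further step of this class is estimated by its electronic reaction energy plus 1.7 kcal/mol, the margin being 0.7 kcal/mol, as far as that range reaches from the median; such a margin covers the correction alone and says nothing of how accurate either reaction energy is. On this step the coarser rule adds nothing: -22.7 kcal/mol against -21.9 kcal/mol computed, 0.8 kcal/mol apart, inside the coarser rule's margin of 2.8 kcal/mol. The class's rule yields -22.7 kcal/mol plus 1.7 kcal/mol, that is -21.0 kcal/mol, and leaves 0.9 kcal/mol to the computed -21.9 kcal/mol: outside the class's margin of 0.7 kcal/mol; of the two the rule by the count of molecules lands nearer.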